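`Fc1ccc([NH2+:7][BH3-:9])cc1.C/[CH:2]=[N:1]/C`

Two bonds have to be made, H7-N1 and H9-C2, and two have to be broken, H7-N7 and B9-H9. All four involve a hydrogen, and the reaction as drawn is `Fc1ccc([NH2+:7][BH3-:9])cc1.C/[CH:2]=[N:1]/C>>Fc1ccc([NH:7][BH2:9])cc1.C[CH2:2][NH:1]C`. As drawn, from left to right, this step is a transfer of two hydrogens from an amine borane to an imine.

On the left stands `Fc1ccc([NH2+:7][BH3-:9])cc1`, where N7 carries H7 and the phenyl ring with its fluorine para to N7, and B9 carries H9 and two other hydrogens. N7 bears a formal positive charge and B9 a formal negative one. Its partner is `C/[CH:2]=[N:1]/C`, in which C2 and N1 are joined by a double bond; C2 bears a methyl group and a hydrogen, N1 a methyl group. H7 moves from N7 to N1, and H9 moves from B9 to C2. The left partner loses two hydrogens, one from nitrogen and one from boron; the right partner gains both. In `C[CH2:2][NH:1]C` C2-N1 drops to a single bond, and C2 and N1 each hold one of the two hydrogens. The other product, `Fc1ccc([NH:7][BH2:9])cc1`, keeps N7 joined to B9, with no formal charge left on either atom. The ring, the fluorine and both methyl groups appear unchanged on the right.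

Open are the place of the transition state on the path, its height, and the order in which the bonds change. Unless something else is named, an energy here is an electronic energy at B3LYP-D3(BJ)/def2-SVP in the gas phase, and a barrier is counted from the complex of the two partners. The charges are IAO charges and the bond orders are of Wiberg's kind, in the IAO basis.

The atoms to look at are H7 and H9. In the calculation, 1% into the stretch of the path in which the bonds change, the electronic energy at B3LYP-D3(BJ)/def2-SVP in the gas phase stands at 8.7 kcal/mol above the complex of the two partners; H7-N1 is 1.58 Å long (bond order 0.19), H9-C2 is 2.32 Å long (0.02), H7-N7 is 1.07 Å long (0.69), B9-H9 is 1.22 Å long (0.96).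

Where on this path does the transition state lie? The transition state lies at 30% of the stretch of the path in which the bonds change, and judged by how far the bond changes have come, the transition state is early.

How high does it stand? The calculation gives a barrier in electronic energy above the complex of the two partners at B3LYP-D3(BJ)/def2-SVP in the gas phase that comes to 18.3 kcal/mol. Beside it stands a barrier in electronic energy above the complex of the two partners at ωB97M-V/def2-TZVP//B3LYP-D3(BJ)/def2-SVP in the gas phase that comes to 21.8 kcal/mol.

Which bonds have come further at the transition state? At the transition state, H7-N1 is further along than H9-C2, and at the transition state, B9-H9 is less advanced than H7-N7.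

Do the four bonds change together or one after the other? Along the path H7-N7 changes before B9-H9, and along the path H9-C2 lags behind H7-N1.

At what point does each new bond reach the middle of its change? H7-N1 reaches half of its change at 23% of the stretch of the path in which the bonds change, and H9-C2 reaches half of its change at 62% of that stretch. For the two bonds that break, H7-N7 reaches half of its change at 22% of that stretch, and B9-H9 reaches half of its change at 60% of that stretch.

The path runs in one stage. Beyond the transition state, look again at H7 and H9. 76% into the stretch of the path in which the bonds change, the electronic energy at B3LYP-D3(BJ)/def2-SVP in the gas phase stands at 2.7 kcal/mol below the complex of the two partners; H7-N1 is 1.02 Å long (bond order 0.86), H9-C2 is 1.23 Å long (0.74), H7-N7 is 1.93 Å long (0.05), B9-H9 is 1.74 Å long (0.19). At 76% of that stretch the path is not yet at its end: the energy there lies 18.8 kcal/mol above the minimum at the product end of the path. The step has a reaction energy of -21.5 kcal/mol in electronic energy between the minima at the two ends of the path at B3LYP-D3(BJ)/def2-SVP in the gas phase.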